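Here is the step on the board: `Brc1ccc(-[c:8]2[n:5][n:6][cH:1][n:7][n:2]2)cc1.C[C:10]#[CH:3]>>C[C:10]1=[CH:3][C@:8]2(c3ccc(Br)cc3)[N:5]=[N:6][C@H:1]1[N:7]=[N:2]2`. Start with what you can read off at the reacting atoms: C8 carries a para-bromophenyl group, C1 carries a hydrogen, C10 carries a methyl group, and C3 carries a hydrogen. The step drawn here, read from left to right, is a Diels-Alder reaction of an azine with an alkyne.

What are the two molecules on the left? The azine is a tetrazine, a six-membered ring of two carbons and four nitrogens. Its carbons C8 and C1 are separated on each side by a pair of adjacent nitrogens, N5 and N6 on one side, N2 and N7 on the other. The alkyne is propyne, a chain of three carbons with its triple bond between C3 and C10, and C3 is the terminal carbon.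

And on the right? You see one molecule that holds every atom of both partners: a bridged bicycle with C8 and C1 as its two bridgeheads. Three bridges of two atoms each join them: N5 and N6, N2 and N7, C3 and C10.

Which atoms meet? C8-C3 forms and C1-C10 forms. The ring carbon with the para-bromophenyl group is joined to the alkyne carbon with the hydrogen, and the ring carbon with the hydrogen is joined to the alkyne carbon with the methyl group.

Is any connection gone? None is lost; the old bonds change their multiplicity. C8-N2, C8-N5, N7-C1 and N6-C1 drop to single bonds, N2-N7 and N5-N6 rise to double bonds, and C3-C10, triple in the alkyne, is a double bond in the product.

The comparison is of electronic energies in the gas phase; one set of geometries, optimised at B3LYP-D3(BJ)/def2-SVP, serves both levels; each reaction energy is taken between the separate, relaxed molecules of the two sides. For this step the calculation gives a reaction energy of -32.7 kcal/mol at M06-2X/def2-TZVP and of -36.3 kcal/mol at ωB97M-V/def2-TZVP; the shift is -3.6 kcal/mol. In this class, with 182 steps counted, the same change of level shifts the reaction energy by -3.1 kcal/mol in the median, by -4.0 kcal/mol to -2.2 kcal/mol in eight of ten; this step is among those counted and lies inside that span. Given a further step of the class, the class's rule gives that step's reaction energy at ωB97M-V/def2-TZVP as the one at M06-2X/def2-TZVP less 3.1 kcal/mol, allowing 0.9 kcal/mol (how far that span reaches from its median); such a margin covers the move from one level to the other and says nothing of the error left at the second. Applied to this step, the rule turns -32.7 kcal/mol into -35.8 kcal/mol (less 3.1 kcal/mol); the value computed at ωB97M-V/def2-TZVP is -36.3 kcal/mol; the difference, 0.5 kcal/mol, is inside the margin; without the median shift the two values lie 3.6 kcal/mol apart.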